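I look at the drawing first: `C[C:6](C)=[S+:3][O-:9].CC[C:2]#[CH:5]>>CC[C:2]1=[CH:5][C:6](C)(C)[S:3][O:9]1`. C6 carries two methyl groups. S3 stands between C6 and O9. O9 carries a formal negative charge and S3 a formal positive one. C2 bears the ethyl group, and C5 bears one hydrogen. Partner A is `C[C:6](C)=[S+:3][O-:9]`, which bears S3, C6 and O9, and partner B is `[CH:5]#[C:2]CC`, which bears C2 and C5. As drawn, from left to right, this step is a 1,3-dipolar cycloaddition of a sulfine (a thiocarbonyl oxide) to an alkyne.

Now I commit to the bonds. Two bonds form: C6-C5 and O9-C2. C6-S3 drops to a single bond. The two alkyne carbons stay joined, by a double bond in the product. The product ring has five atoms: C2, C5, C6, S3 and O9. The formal charges are gone from the drawn product.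

What would one predict from these structures alone? The two methyl groups should push electron density onto the dipole and raise its occupied frontier orbital. The forecaster reasoned that this orbital has its largest coefficient on the carbon end, so the strongest contact should be the one between C6 and C5. It concluded that C6-C5 would be further along than O9-C2 at the transition state. The ethyl group on C2 should keep the oxygen contact the longer of the two. The forecaster reasoned that alkynes distort more than alkenes and that the sulfine is only moderately activated. From those two points it guessed the height of the barrier.

Now the saddle point. I find a single imaginary frequency of 440i cm-1 there. How long are the new bonds? The optimised structure has C6-C5 at 2.16 Å and O9-C2 at 2.24 Å at the transition state. The forecast of 2.25 Å for C6-C5 was 0.09 Å too long, which counts as a hit. For the carbon-oxygen contact, the forecast of 2.35 Å for O9-C2 was 0.11 Å too long, which counts as a hit.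

How far has each bond come? By bond order is meant the Wiberg bond order in the IAO basis, by charge the IAO charge, at B3LYP-D3(BJ)/def2-SVP. I read C6-C5 with a bond order of 0.36 at the transition state and O9-C2 with a bond order of 0.26. C6-C5 stands at 36% of its change in bond order, and O9-C2 stands at 24% of its change in bond order. The blind forecast that C6-C5 would be further along than O9-C2 at the transition state has the numbers leaning in its favour: they put C6-C5 ahead, though not by enough on every measure for a firm call. On average the two forming bonds stand at 30% of their change in bond order at the transition state. The saddle point is early. Along the path the bonds change in one stage.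

Which partner gives electrons? Partner B has given up 0.05 e of charge at the transition state, and partner A has taken up 0.05 e of charge at the transition state. On the frontier orbitals, the gap from the HOMO of partner A to the LUMO of partner B at B3LYP-D3(BJ)/def2-SVP, 7.4 eV, is larger than the gap from the HOMO of partner B to the LUMO of partner A at B3LYP-D3(BJ)/def2-SVP, 5.5 eV.

Now I need the height of the climb. The level is ωB97M-V/def2-TZVP//B3LYP-D3(BJ)/def2-SVP in the gas phase and the energies are given in electronic energy, unless something else is named; a barrier is counted from the complex of the two partners. The calculation gives a barrier in electronic energy above the complex of the two partners at ωB97M-V/def2-TZVP//B3LYP-D3(BJ)/def2-SVP in the gas phase that comes to 28.0 kcal/mol. The blind forecast of 23.0 kcal/mol for the barrier in electronic energy above the complex of the two partners at ωB97M-V/def2-TZVP//B3LYP-D3(BJ)/def2-SVP in the gas phase was 5.0 kcal/mol too low.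

What does it cost to bend each partner into shape? The electronic distortion energy of partner B at B3LYP-D3(BJ)/def2-SVP in the gas phase, 9.1 kcal/mol, is smaller than that of partner A, 16.3 kcal/mol. The bent partners then meet with an electronic interaction energy of -11.7 kcal/mol between the two distorted partners at the transition state at B3LYP-D3(BJ)/def2-SVP in the gas phase.

Where does the step end? The path closes at the ring with a -44.5 kcal/mol reaction energy in electronic energy between the minima at the two ends of the path at ωB97M-V/def2-TZVP//B3LYP-D3(BJ)/def2-SVP in the gas phase.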